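`c1cc([C:6]#[N+:3][S-:7])ccc1C1CC1.Br[C:5]#[CH:4]>>Br[c:5]1[c:6](-c2ccc(C3CC3)cc2)[n:3][s:7][cH:4]1`

`c1cc([C:6]#[N+:3][S-:7])ccc1C1CC1.Cl[C:5]#[CH:4]>>Cl[c:5]1[c:6](-c2ccc(C3CC3)cc2)[n:3][s:7][cH:4]1`

The two reactions drawn here belong to one class: read from left to right, each is a 1,3-dipolar cycloaddition of a nitrile sulfide to an alkyne.

One atom separates the two drawings: the halogen on alkyne carbon C5 is bromine in the bromo member and chlorine in the chloro member. The other partner is the same molecule in both reactions. It is a nitrile sulfide built on a benzene ring, with a cyclopropyl group on one ring carbon and the three-atom chain C6, N3, S7 on the ring carbon opposite. C6 is attached to the ring and triple-bonded to N3, which carries the formal plus charge. N3 is bonded to S7, which carries the formal minus charge. The alkyne has two carbons: C5 holds the halogen, C4 holds a hydrogen, and a triple bond joins them.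

Two bonds form in each reaction, C6-C5 and S7-C4, and the drawing shows none breaking. The two ends of the three-atom chain join the two ends of the alkyne, and a five-membered ring of C5, C6, N3, S7 and C4 closes. C6-N3 and C5-C4, each triple in the starting materials, are ring bonds in the product. The changed group sits directly on a reacting atom. C5 takes the new bond to C6 and keeps its halogen. The products are isothiazoles, with the halogen on C5, the cyclopropylphenyl group on C6 and a hydrogen on C4.

The numbers compared are barriers at B3LYP-D3(BJ)/def2-SVP in the gas phase; the two barriers have one kind of zero: the separated molecules; a gap is called only where it is larger than 1.0 kcal/mol; the geometries come from B3LYP-D3(BJ)/def2-SVP for both kinds of energy, the harmonic frequencies from the same level; a free energy here means 298.15 K and an ideal gas at 1 atm for every molecule; from two separated molecules a barrier in free energy also counts the free motion that is lost when the two move as one at the saddle point, which the electronic energy leaves out.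

In electronic energy one finds a barrier of 7.7 kcal/mol for the bromo member and of 8.6 kcal/mol for the chloro member, a gap of 0.9 kcal/mol: too close to call.

In free energy, the bromo member has a barrier of 17.9 kcal/mol and the chloro member one of 19.5 kcal/mol: the bromo member has the lower one, by 1.6 kcal/mol.

Between electronic energy and free energy the two barriers move by +10.2 kcal/mol (the bromo member) and +10.9 kcal/mol (the chloro member); with its sign, as the chloro member's barrier less the bromo member's, the gap reads +0.9 kcal/mol and then +1.6 kcal/mol: a move of 0.7 kcal/mol.

With 312 pairs of 247 reactions of this class counted, by size, the median move is 11.5 kcal/mol for a barrier and 0.4 kcal/mol for a gap, and eight gaps of ten move by 1.0 kcal/mol or less; the order that is called in electronic energy, in 99 pairs, stands in free energy in 73, is turned round in none and is too close to call in 26; this pair is one of those counted.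

For a further pair of this class, the estimate of the gap in free energy is the gap in electronic energy, to within 1.0 kcal/mol in eight cases of ten; a single barrier is another matter: its median move, 11.5 kcal/mol, is at least twice the gap's, 0.4 kcal/mol; these numbers are on the change of the kind of energy alone, not on how true the harmonic treatment is.

The gap of this pair moves by 0.7 kcal/mol, which lies within the 1.0 kcal/mol of eight in ten; the order of the two is too close to call in electronic energy and called in free energy, with the bromo member the lower.

How often such an estimate holds was counted on some computed cases of the class; for further cases it may hold less often.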